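Substrate, `N1(C)CCN(c2nc(NC)n[c:9](c2OC)[Cl:2])CC1`: C9 carries Cl2. One ring neighbour of C9 is a ring nitrogen, and the other is the carbon with the methoxy group. The central ring of the substrate has six atoms, two of them nitrogen. Its other two ring carbons carry the methylpiperazine group and the methylamino group. The pyrazolide, `[n-:3]1cccn1`, is a five-membered ring with two adjacent nitrogens. Its formal negative charge sits on N3.

The whole step as drawn: `C1N(c2c([c:9](nc(n2)NC)[Cl:2])OC)CCN(C1)C.c1c[n-:3]nc1>>CN1CCN(CC1)c1c(OC)[c:9](-[n:3]2cccn2)nc(n1)NC.[Cl-:2]`. In kind, the step is an attack by an anion on an aromatic carbon that bears a halogen. Comparing the two sides, C9-N3 forms and C9-Cl2 breaks, and the pyrazole ring takes the place of Cl2 on C9. Only these two bonds are on my list of changes. Open questions for the transition state: how long is each bond, and how much bonding does each carry? Which partner gives electrons? How large is the barrier, and where does the step come out?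

Lengths come straight from the optimised structures. For the bond that breaks, the calculation shows C9-Cl2 at 1.75 Å at the reactant end of the path and C9-Cl2 at 1.80 Å in the transition state. For the new bond, the computed values are C9-N3 at 1.94 Å at the saddle and C9-N3 at 1.42 Å in the path's last minimum.

Now how much bonding each carries. Note for later: the charges and the Wiberg bond orders are those of GFN2-xTB. The saddle-point geometry has C9-N3 with a bond order of 0.41 at the saddle point and C9-Cl2 with a bond order of 0.88.

The negative charge is drawn on N3 in the reactants, and on Cl2 in the products. Which way has charge moved between the partners at the saddle point? In the calculation, the pyrazolide has given up charge at the transition state, and the substrate has taken up charge at the transition state.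

On to the energies, and how high the climb is. Both energies and geometries rest on a neural network potential named OrbMol v2. For my notes, energies are gas-phase electronic energy, counted from the complex of both partners, if nothing else is said. The climb comes out as a barrier of 22.2 kcal/mol. And where does the step come out? For the whole step, the computed value is a -24.8 kcal/mol reaction energy between the minima at either end, with the products still together as one complex. The path started from a single starting conformer. The potential mimics ωB97M-V with def2-TZVPD. A shift fitted to DFT on similar steps lowered the energy of the saddle point by three tenths of a kcal/mol.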